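`CC[C:7](C(=O)OC)=[N+:9]=[N-:1].OC[C:4]#[CH:8]`

One group changes and nothing else: the group on C4 of the triple-bond partner. In `C#CCO` it is hydroxymethyl, and in `C#CC` it is methyl. The other partner, `CCC(=[N+]=[N-])C(=O)OC`, stays as it is. I write out the hydroxymethyl reaction: `CC[C:7](C(=O)OC)=[N+:9]=[N-:1].OC[C:4]#[CH:8]>>CC[C@:7]1(C(=O)OC)[N:9]=[N:1][C:4](CO)=[CH:8]1`. The methyl reaction carries the same labels: `CC[C:7](C(=O)OC)=[N+:9]=[N-:1].C[C:4]#[CH:8]>>CC[C@:7]1(C(=O)OC)[N:9]=[N:1][C:4](C)=[CH:8]1`. I read the bonds off the drawing. C7-C8 forms. N1-C4 forms. C7, C8, C4, N1 and N9 close into a ring of five atoms. The varied group sits directly on C4, an atom that gains a bond. C7 bears the ethyl and ester groups in both reactions.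

My questions are now clear. How high is the barrier in each member? How far has each new bond come at the transition state? What charge sits on C4 there? Where does the step end?

I take the barrier now. Here the level is ωB97M-V/def2-TZVP//B3LYP-D3(BJ)/def2-SVP in the gas phase, energies are told in electronic energy and a barrier is measured from the separated molecules, save where something else is named. The calculation finds that going from the methyl member to the hydroxymethyl member lowers the barrier in electronic energy above the separated molecules at ωB97M-V/def2-TZVP//B3LYP-D3(BJ)/def2-SVP in the gas phase by 2.6 kcal/mol, from 18.1 kcal/mol to 15.5 kcal/mol.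

Next I look inside each transition state. By bond order is meant the Wiberg bond order in the IAO basis, by charge the IAO charge, at B3LYP-D3(BJ)/def2-SVP. In each member the reacting atoms form a ring of five atoms, and the carbonyl group on C7 is s-trans. The transition state is early in both members.

The changed group stands on C4, and I take up N1-C4 now, then C7-C8. How far has N1-C4 come in each member? How far has C7-C8 come? One finding answers both. Computed for the pair, the two members are about the same in the share of its change in bond order that C7-C8 has made, the share of its change in bond order that N1-C4 has made, the charge on C7, the charge on N1 and the charge on C8, all at the transition state.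

That leaves the atom that carries the change. In the calculation, the charge on C4 at the transition state of the hydroxymethyl member, -0.07 e, is more negative than that at the transition state of the methyl member, -0.04 e.

Now the end of the step. Each member closes to its own ring, `CC[C@@]1(C(=O)OC)C=C(CO)N=N1` for hydroxymethyl and `CC[C@@]1(C(=O)OC)C=C(C)N=N1` for methyl. For the two reactions as wholes, the reaction energy in electronic energy between the separate, relaxed molecules of the two sides at ωB97M-V/def2-TZVP//B3LYP-D3(BJ)/def2-SVP in the gas phase for the hydroxymethyl member, -50.7 kcal/mol, is lower than that for the methyl member, -48.6 kcal/mol.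

Another pair of barriers stands beside the ones I began with. The barrier in electronic energy above the separated molecules at B3LYP-D3(BJ)/def2-SVP in the gas phase for the methyl member, 14.5 kcal/mol, is higher than that for the hydroxymethyl member, 11.2 kcal/mol.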